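A: The forecaster saw the structures, the bonds that change, the level and the medium, and it saw no number of the calculation. The step as drawn is `O=[N+]([O-])c1cccc(/[CH:4]=[CH:9]/[CH2:3][O:2][C:5](C(F)(F)F)=[NH:6])c1>>O=[N+]([O-])c1cccc([C@@H:4]([NH:6][C:5](C(F)(F)F)=[O:2])[CH:9]=[CH2:3])c1`.

B: Give it a name, then read the drawing with me.

A: As drawn, from left to right, this step is a [3,3]-sigmatropic rearrangement of an allylic imidate to an amide (the Overman type).

B: Which atoms are involved?

A: The chain runs from N6 through C5, O2, C3 and C9 to C4. C5 carries the trifluoromethyl group, and C4 carries the ring with the nitro group. N6-C4 forms and O2-C3 breaks. C5-O2 rises to a double bond, and C3-C9 rises to a double bond. N6-C5 drops to a single bond, and C9-C4 drops to a single bond.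

B: What did the forecaster make of the barrier from that?

A: The forecaster reasoned that some positive character would develop at C4. It reasoned that the nitro group would slightly disfavour this and would raise the barrier a little. It guessed one figure for the barrier on that reasoning.

B: And the two bonds that are drawn as changing?

A: The forecaster expected both to be stretched at the saddle point, with N6-C4 the longer of the two. It reasoned that breaking at the oxygen would run a little ahead of making at the nitrogen.

B: Where did it expect the saddle point to sit along the path?

A: The forecaster reasoned that an amide carbonyl in place of an imidate would supply a strong driving force. It thought the trifluoromethyl group would add to that. The forecaster concluded that the transition state would be early.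

B: Now the calculation. What does the saddle point look like?

A: The optimised structure has a single imaginary frequency of 369i cm-1. The six reacting atoms lie as a chair there.

B: Take the bond that is being made.

A: The computed structure shows an N6-C4 distance of 2.23 Å at the transition state. The forecast of 2.20 Å for N6-C4 is 0.03 Å shorter than the calculated value and counts as a hit.

B: Next, the bond that is being broken.

A: That bond starts with an O2-C3 distance of 1.44 Å at the reactant end of the path and comes to an O2-C3 distance of 2.07 Å at the transition state. The forecast of 2.00 Å for O2-C3 is 0.07 Å shorter than the calculated value and counts as a hit.

B: On to the energies. What do they refer to?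

A: For the energies, the setting, unless another is named: electronic energy, ωB97M-V/def2-TZVP//B3LYP-D3(BJ)/def2-SVP, the gas phase, with a barrier measured from the reactant at its lowest located minimum. Across the whole step, the calculation arrives at a reaction energy of -13.6 kcal/mol in electronic energy between the reactant and the product, each at its lowest located minimum at ωB97M-V/def2-TZVP//B3LYP-D3(BJ)/def2-SVP in the gas phase.

B: How high is the climb on the way?

A: The saddle point stands at a 36.9 kcal/mol barrier in electronic energy above the reactant at its lowest located minimum at ωB97M-V/def2-TZVP//B3LYP-D3(BJ)/def2-SVP in the gas phase. The blind forecast of 26.0 kcal/mol for the barrier in electronic energy above the reactant at its lowest located minimum at ωB97M-V/def2-TZVP//B3LYP-D3(BJ)/def2-SVP in the gas phase lies 10.9 kcal/mol under the calculated value.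

B: How far have the bonds come at that point?

A: For this question, charges are IAO charges and bond orders are Wiberg bond orders in the IAO basis, at B3LYP-D3(BJ)/def2-SVP. The saddle point carries N6-C4 with a bond order of 0.28 at the transition state and O2-C3 with a bond order of 0.30. Around the ring stand C5-O2 with a bond order of 1.43 and C3-C9 with a bond order of 1.49. Beside them come N6-C5 with a bond order of 1.52 and C9-C4 with a bond order of 1.42.

B: And in terms of the way travelled?

A: N6-C4 has covered 30% of the way to its product bond order, and O2-C3 has covered 66% of the way to its product bond order. On average the two forming and breaking bonds stand at 48% of their change in bond order. The blind forecast that the transition state would be early does not hold: the transition state is central.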